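The reactant `[CH2:5]=[CH:7]/[CH:8]=[CH:9]\[C@@H:1](C)C1CCC1` carries three groups on C1 besides H1: a methyl group, a cyclobutyl ring and the chain of four carbons C9, C8, C7 and C5. In that chain C9 and C8 are drawn with a double bond, C8 and C7 with a single bond, and C7 and C5 with a double bond that ends in a methylene group. The double bond at C9 is drawn cis, and the chain links C1, which holds H1, to C5.

What has to change to reach `[CH3:5]/[CH:7]=[CH:8]\[CH:9]=[C:1](/C)C1CCC1`? H1-C1 breaks and H1-C5 forms, making the methylene end a methyl group. C1-C9 rises to a double bond and C8-C7 rises to a double bond. C9-C8 drops to a single bond and C7-C5 drops to a single bond. The methyl group and the cyclobutyl ring stay on C1, which is now an alkene carbon. The whole step, with its labels, is `C[C@@H:1](C1CCC1)/[CH:9]=[CH:8]\[CH:7]=[CH2:5]>>C/[C:1](C1CCC1)=[CH:9]\[CH:8]=[CH:7]/[CH3:5]`.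

How high is the saddle point for this hydrogen shift, and what energy separates the two sides? A convention comes before any number: what follows is electronic energy at B3LYP-D3(BJ)/def2-SVP in the gas phase wherever nothing else is named, with each barrier counted from the reactant at its lowest located minimum. The saddle point and both minima were optimised at B3LYP-D3(BJ)/def2-SVP. On those structures the calculation finds a barrier in electronic energy above the reactant at its lowest located minimum at B3LYP-D3(BJ)/def2-SVP in the gas phase that comes to 36.5 kcal/mol. Product and reactant are separated by a -4.1 kcal/mol reaction energy in electronic energy between the separate, relaxed molecules of the two sides at B3LYP-D3(BJ)/def2-SVP in the gas phase.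

What does the neighbouring level with the same basis set give as a single point? Here the answer is a barrier in electronic energy above the reactant at its lowest located minimum at B3LYP/def2-SVP//B3LYP-D3(BJ)/def2-SVP in the gas phase that comes to 38.6 kcal/mol. Against the geometry's own level, going from B3LYP-D3(BJ)/def2-SVP to B3LYP/def2-SVP//B3LYP-D3(BJ)/def2-SVP, in electronic energy in the gas phase, raises the barrier, counted from the reactant at its lowest located minimum, by 2.1 kcal/mol. The two sides are then separated by a -4.7 kcal/mol reaction energy in electronic energy between the separate, relaxed molecules of the two sides at B3LYP/def2-SVP//B3LYP-D3(BJ)/def2-SVP in the gas phase.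

Which numbers come with the other basis set? The next single point yields a barrier in electronic energy above the reactant at its lowest located minimum at PBE0-D3(BJ)/def2-TZVP//B3LYP-D3(BJ)/def2-SVP in the gas phase that comes to 35.5 kcal/mol, and going from B3LYP-D3(BJ)/def2-SVP to PBE0-D3(BJ)/def2-TZVP//B3LYP-D3(BJ)/def2-SVP, in electronic energy in the gas phase, lowers the barrier, counted from the reactant at its lowest located minimum, by 1.1 kcal/mol. Its companion value is a -4.5 kcal/mol reaction energy in electronic energy between the separate, relaxed molecules of the two sides at PBE0-D3(BJ)/def2-TZVP//B3LYP-D3(BJ)/def2-SVP in the gas phase.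

And the next level? It returns a barrier in electronic energy above the reactant at its lowest located minimum at M06-2X/def2-TZVP//B3LYP-D3(BJ)/def2-SVP in the gas phase that comes to 39.8 kcal/mol, beside a -3.4 kcal/mol reaction energy in electronic energy between the separate, relaxed molecules of the two sides at M06-2X/def2-TZVP//B3LYP-D3(BJ)/def2-SVP in the gas phase. As for the difference, going from B3LYP-D3(BJ)/def2-SVP to M06-2X/def2-TZVP//B3LYP-D3(BJ)/def2-SVP, in electronic energy in the gas phase, raises the barrier, counted from the reactant at its lowest located minimum, by 3.3 kcal/mol.

One level remains to ask about. For it the computed values are a barrier in electronic energy above the reactant at its lowest located minimum at ωB97X-D/def2-TZVP//B3LYP-D3(BJ)/def2-SVP in the gas phase that comes to 39.9 kcal/mol and a -3.1 kcal/mol reaction energy in electronic energy between the separate, relaxed molecules of the two sides at ωB97X-D/def2-TZVP//B3LYP-D3(BJ)/def2-SVP in the gas phase. Going from B3LYP-D3(BJ)/def2-SVP to ωB97X-D/def2-TZVP//B3LYP-D3(BJ)/def2-SVP, in electronic energy in the gas phase, raises the barrier, counted from the reactant at its lowest located minimum, by 3.4 kcal/mol.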